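`C[Si:8](C)(C)[O:4]/[CH:5]=[CH:1]\[CH:2]=[N:6]\C(F)F`

On the left side of the drawing, a trimethylsilyl group sits on O4 and a difluoromethyl group sits on N6, at the two ends of a chain of five atoms: `C[Si:8](C)(C)[O:4]/[CH:5]=[CH:1]\[CH:2]=[N:6]\C(F)F>>C[Si:8](C)(C)[N:6](C(F)F)/[CH:2]=[CH:1]\[CH:5]=[O:4]`. As drawn, from left to right, this step is a 1,5-shift of a silyl group from oxygen to nitrogen.

What is the molecule on the left? It is an open chain that runs O4, C5, C1, C2, N6. O4 is singly bonded to Si8 and to C5, C5 is double-bonded to C1, C1 is singly bonded to C2, and C2 is double-bonded to N6, an imine nitrogen. C5, C1 and C2 each carry one hydrogen.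

What is the molecule on the right? It is again an open chain of the same five atoms, with its double bonds in other places. N6 has three single bonds, to Si8, to C2 and to the difluoromethyl carbon. C2 is double-bonded to C1, C1 is singly bonded to C5, and C5 is double-bonded to O4. O4 is the oxygen of an aldehyde group, and C5 is its carbon.

Which bonds are new, and which are gone? N6-Si8 is the new bond on the product side, and O4-Si8 is gone.

Electronic energies in the gas phase are used throughout; a reaction energy is the difference between the reactant and the product, each at its lowest located minimum; the two levels differ in how the energy is computed, not in the structures: the geometries are those of B3LYP-D3(BJ)/def2-SVP. For this step the calculation gives a reaction energy of 0.9 kcal/mol at B3LYP-D3(BJ)/def2-SVP and of 2.8 kcal/mol at B3LYP-D3(BJ)/def2-TZVP; the shift is +1.9 kcal/mol. For this class (38 counted steps), the shift has a median of +1.5 kcal/mol, eight of ten from +1.1 kcal/mol to +2.2 kcal/mol; this step, one of those counted, lies inside that span. As to a further step of the class, the reaction energy at B3LYP-D3(BJ)/def2-TZVP is estimated as the one at B3LYP-D3(BJ)/def2-SVP plus 1.5 kcal/mol, with a margin of 0.7 kcal/mol, as far as that span reaches from the median; that margin is on the change of level alone. On this step: 0.9 kcal/mol plus 1.5 kcal/mol gives 2.4 kcal/mol, against 2.8 kcal/mol at B3LYP-D3(BJ)/def2-TZVP; the two values lie 0.4 kcal/mol apart, inside the margin; without the median shift the two values lie 1.9 kcal/mol apart.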